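The forecaster had before it the two drawn molecules, the list of bonds that change, and the question asked; it had no geometry, no energy and no charge from any calculation. The reaction is `[CH:2]#[CH:9].[H]/N=[CH:5]\[NH:8]C(=O)O>>[H]/N=[CH:5]\[CH:2]=[CH:9]/[NH:8]C(=O)O`. To fix the names, partner A is `[H]/N=[CH:5]\[NH:8]C(=O)O`, which bears C5 and N8, and partner B is `[CH:2]#[CH:9]`, which bears C2 and C9. Read off the drawings, C5-C2 forms, N8-C9 forms and N8-C5 breaks, so the two carbons of the alkyne are inserted between C5 and N8. N8 also bears a carboxyl group, and C5 is doubly bonded to an imine nitrogen. The four reacting atoms form a ring of four at the transition state.

The forecaster reasoned that an exchange of this kind among four centres should have no easy orbital route. It thought that the bonds being made and unmade would overlap poorly in so small a ring, and it expected the barrier to be set chiefly by that. The forecaster judged that the neighbouring groups would shift the barrier only slightly. It argued that the carboxyl group should make N8 a poorer nucleophile toward C9, while the imine nitrogen could steady C5 as N8 departs. The forecaster assumed that a favourable reaction energy would help such a step only slightly. On geometry, it expected the breaking bond to be stretched but not severed at the transition state. It reasoned that the new bond from N8 to C9 should be the shorter of the two, since the nitrogen would have to engage C9 while C5 still kept its grip. The forecaster pictured both bonds at a middling stage and concluded that the transition state would be central.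

Turning to the optimised saddle point, the geometry comes up for inspection at the nitrogen, which is bound to both carbons there. The new bond appears as N8-C9 measuring 1.55 Å at the transition state, against N8-C9 measuring 1.41 Å at the product end of the path. The blind forecast of 1.85 Å for N8-C9 at the transition state came out 0.30 Å too long. The bond that has to go is found as N8-C5 measuring 1.59 Å, set beside N8-C5 measuring 1.40 Å at the reactant end of the path. For this length, the blind forecast of 1.98 Å for N8-C5 at the transition state came out 0.39 Å too long. The carbon-carbon contact across the ring is another matter, with C5-C2 measuring 2.33 Å.

How far each bond has come is a question for bond orders, and here charges are IAO charges and bond orders are Wiberg bond orders in the IAO basis. By that count N8-C9 stands at 74% of its change in bond order at the transition state, while N8-C5 stands at 30% of its change in bond order. For the third bond, C5-C2 stands at 23% of its change in bond order. Over the set, the three forming and breaking bonds have made 42% of their change in bond order on average. As to where the saddle point lies on the path, the blind forecast that the transition state would be central holds: the transition state is central.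

The bookkeeping of charge between the molecules can be stated in one line: partner B has taken up 0.35 e of charge at the transition state.

There remains the cost. As a convention, what follows is electronic energy at B3LYP-D3(BJ)/def2-SVP in the gas phase wherever nothing else is named, with each barrier counted from the complex of the two partners. Splitting the energy of the saddle point into the deformation of each molecule and what they recover from each other, the electronic distortion energy of partner A at B3LYP-D3(BJ)/def2-SVP in the gas phase, 21.0 kcal/mol, is smaller than that of partner B, 45.5 kcal/mol. Against these costs stands an electronic interaction energy of -8.0 kcal/mol between the two distorted partners at the transition state at B3LYP-D3(BJ)/def2-SVP in the gas phase. The path ends with a reaction energy of -33.3 kcal/mol in electronic energy between the minima at the two ends of the path at B3LYP-D3(BJ)/def2-SVP in the gas phase. The climb itself comes out as a barrier in electronic energy above the complex of the two partners at B3LYP-D3(BJ)/def2-SVP in the gas phase that comes to 63.0 kcal/mol. The blind forecast of 43.0 kcal/mol for the barrier in electronic energy above the complex of the two partners at B3LYP-D3(BJ)/def2-SVP in the gas phase came out 20.0 kcal/mol too low.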